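Take the two molecules as drawn, `CO[c:4]1[cH:6][cH:5]o[cH:1]1` and `C/[N:2]=[CH:9]/c1ccoc1`. The ring molecule has five ring atoms, one of them oxygen. C1 and C5 are the two carbons bonded to that oxygen, a methoxy group sits on C4 right next to C1, and C6 lies between C4 and C5 and bears only hydrogen. In the other molecule N2 carries a methyl group, C9 carries a hydrogen and another furan ring, and a double bond joins C9 to N2.

What can these two do with each other? C1 and C5 are the ends of the diene, C9 and N2 are the ends of the two-atom partner, and those ends can pair in two ways. Two bonds form on every path. On the para paths they are C5-C9 and C1-N2, as in `CO[c:4]1[cH:6][cH:5]o[cH:1]1.C/[N:2]=[CH:9]/c1ccoc1>>CO[C:4]1=[CH:6][C@@H:5]2O[C@H:1]1[N:2](C)[C@H:9]2c1ccoc1`. On the meta paths they are C1-C9 and C5-N2, as in `CO[c:4]1[cH:6][cH:5]o[cH:1]1.C/[N:2]=[CH:9]/c1ccoc1>>CO[C:4]1=[CH:6][C@@H:5]2O[C@H:1]1[C@H:9](c1ccoc1)[N:2]2C`. In all of them C9-N2 drops to a single bond and C4-C6 gains double-bond character, while the ring oxygen stays bonded to C1 and C5 and ends up as a bridge. Each pairing comes in two shapes, endo and exo, and each transition state has a ring of six reacting atoms. That makes four paths from the same two molecules.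

What would you guess from the drawings alone? The forecaster reasoned that the methoxy group on C4 would push electron density toward C1. It thought that C1 would then be the most nucleophilic carbon of the diene, with C9 as the electrophilic end of the imine. The forecaster expected that the meta paths would match C1 with C9, and that the methoxy group would stabilise the charge developing at C4. It argued that the para paths would be mismatched, and that both para barriers should be the higher ones. The forecaster pictured the furan ring on C9 lying over the diene in the endo arrangement. It expected attractive contact there, and it reasoned that endo would have the lower barrier within each pairing. The split between the pairings should exceed the split between the shapes.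

Here the level is ωB97M-V/def2-TZVP//B3LYP-D3(BJ)/def2-SVP in the gas phase, energies are told in electronic energy and a barrier is measured from the separated molecules, save where something else is named. The blind forecast that the barriers would rise in the order the endo meta path, the exo meta path, the endo para path and the exo para path does not hold: in rising order of the barrier in electronic energy above the separated molecules at ωB97M-V/def2-TZVP//B3LYP-D3(BJ)/def2-SVP in the gas phase: the endo meta path, 24.9 kcal/mol; the exo meta path, 27.2 kcal/mol, and the exo para path, 27.4 kcal/mol, about the same; the endo para path, 28.6 kcal/mol.

What do the four saddle points look like? Start with the exo para path, whose transition state shows lengths of 2.12 Å for C5-C9 and 1.94 Å for C1-N2 at the transition state of the exo para path. The endo para path comes with lengths of 2.23 Å for C5-C9 and 1.88 Å for C1-N2 at the transition state of the endo para path. Now ask the same question of the other pairing: the endo meta path has lengths of 2.22 Å for C1-C9 and 1.87 Å for C5-N2 at the transition state of the endo meta path. The exo meta path has lengths of 2.11 Å for C1-C9 and 1.90 Å for C5-N2 at the transition state of the exo meta path.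

How far have the bonds come at these points? The bond orders are of Wiberg's kind, in the IAO basis, at B3LYP-D3(BJ)/def2-SVP. On the para side, the two forming bonds have made 49% of their change in bond order on average at the transition state of the exo para path, and the two forming bonds have made 49% of their change in bond order on average at the transition state of the endo para path. On the meta side, the two forming bonds have made 49% of their change in bond order on average at the transition state of the endo meta path, and the two forming bonds have made 51% of their change in bond order on average at the transition state of the exo meta path.

Now set the paths side by side. The endo meta path is favoured over the exo meta path, of the paths computed, and the barrier in electronic energy above the separated molecules at ωB97M-V/def2-TZVP//B3LYP-D3(BJ)/def2-SVP in the gas phase of the exo meta path lies 2.3 kcal/mol above that of the endo meta path. Turning to the para side, the barrier in electronic energy above the separated molecules at ωB97M-V/def2-TZVP//B3LYP-D3(BJ)/def2-SVP in the gas phase of the exo para path lies 2.5 kcal/mol above that of the endo meta path. The barrier in electronic energy above the separated molecules at ωB97M-V/def2-TZVP//B3LYP-D3(BJ)/def2-SVP in the gas phase of the endo para path lies 3.7 kcal/mol above that of the endo meta path. The four barriers span a range of 3.7 kcal/mol between the lowest and the highest value of the barrier in electronic energy above the separated molecules at ωB97M-V/def2-TZVP//B3LYP-D3(BJ)/def2-SVP in the gas phase in the series.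

Where on the path do the saddle points stand? The transition state is central in all four paths. And how evenly do the two forming bonds share the work? In rising order of the synchronicity at the transition state: the endo meta path, 0.88, and the endo para path, 0.88, about the same; the exo meta path, 0.95, and the exo para path, 0.96, about the same.

Now the products. You meet a reaction energy on the exo para path of -6.6 kcal/mol in electronic energy between the separate, relaxed molecules of the two sides at ωB97M-V/def2-TZVP//B3LYP-D3(BJ)/def2-SVP in the gas phase. Next comes a reaction energy on the endo para path of -7.2 kcal/mol in electronic energy between the separate, relaxed molecules of the two sides at ωB97M-V/def2-TZVP//B3LYP-D3(BJ)/def2-SVP in the gas phase. Then you have a reaction energy on the endo meta path of -7.9 kcal/mol in electronic energy between the separate, relaxed molecules of the two sides at ωB97M-V/def2-TZVP//B3LYP-D3(BJ)/def2-SVP in the gas phase. Beside it stands a reaction energy on the exo meta path of -6.1 kcal/mol in electronic energy between the separate, relaxed molecules of the two sides at ωB97M-V/def2-TZVP//B3LYP-D3(BJ)/def2-SVP in the gas phase.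

Does the reaction energy go along with the barrier here?

Among the four paths, in two of the three pairs that differ in both, the lower barrier in electronic energy above the separated molecules at ωB97M-V/def2-TZVP//B3LYP-D3(BJ)/def2-SVP in the gas phase goes with the lower reaction energy between the separate, relaxed molecules of the two sides, in the other one with the higher: the two do not go one way together; in two further pairs the barrier differs though the reaction energy does not.

One more set of barriers remains. You get a barrier on the exo para path of 24.5 kcal/mol in electronic energy above the separated molecules at B3LYP-D3(BJ)/def2-SVP in the gas phase. Next comes a barrier on the endo para path of 25.2 kcal/mol in electronic energy above the separated molecules at B3LYP-D3(BJ)/def2-SVP in the gas phase. Then you have a barrier on the endo meta path of 21.6 kcal/mol in electronic energy above the separated molecules at B3LYP-D3(BJ)/def2-SVP in the gas phase. Beside it stands a barrier on the exo meta path of 25.2 kcal/mol in electronic energy above the separated molecules at B3LYP-D3(BJ)/def2-SVP in the gas phase.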